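`CO[C:9]1=[CH:2][CH:1]=[CH:5][C@@H:3]1[SiH3:8]`

How does the group on C9 affect the barrier when a silyl group moves from C3 to C9 of a cyclopentadiene ring, in the methoxy member `CO[C:9]1=[CH:2][CH:1]=[CH:5][C@@H:3]1[SiH3:8]` and in the isopropyl member `CC(C)C1=CC=C[C@@H]1[SiH3]`?

As drawn, silicon sits on C3, the one saturated ring carbon, and C3 also carries a hydrogen. C9 is its ring neighbour, a double-bond carbon, and it bears the group that varies. That group therefore stands directly on the atom that receives silicon. The methoxy case, with its labels, is `CO[C:9]1=[CH:2][CH:1]=[CH:5][C@@H:3]1[SiH3:8]>>CO[C@@:9]1([SiH3:8])[CH:2]=[CH:1][CH:5]=[CH:3]1`. Si8-C9 forms and Si8-C3 breaks. C3-C5 and C2-C1 rise to double bonds, while C9-C2 and C1-C5 drop to single bonds. In the product, C9 carries both silicon and the varied group.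

The forecaster reasoned that the oxygen lone pair of the methoxy reactant would stabilise the diene by conjugation, and that this would be forfeited as C9 turned pyramidal. It argued that the oxygen would also push electron density into a ring carrying partial negative charge at the transition state. The forecaster expected the isopropyl group to have no such conjugation to give up. The forecaster concluded that the isopropyl member would have the lower barrier, and it guessed how wide the gap would be.

What follows is electronic energy at ωB97M-V/def2-TZVP on geometries from B3LYP-D3(BJ)/def2-SVP in the gas phase wherever nothing else is named, with each barrier counted from the reactant at its lowest located minimum. The blind forecast that the isopropyl member would have the lower barrier holds: the barrier in electronic energy above the reactant at its lowest located minimum at ωB97M-V/def2-TZVP//B3LYP-D3(BJ)/def2-SVP in the gas phase for the methoxy member, 19.3 kcal/mol, is higher than that for the isopropyl member, 13.1 kcal/mol. Regarding the size of the difference, the blind forecast of 2.5 kcal/mol for the gap by which the isopropyl member would lie below the other, both barriers taken in electronic energy above the reactant at its lowest located minimum at ωB97M-V/def2-TZVP//B3LYP-D3(BJ)/def2-SVP in the gas phase, came out 3.7 kcal/mol too small. Between the two members, the barrier in electronic energy above the reactant at its lowest located minimum at ωB97M-V/def2-TZVP//B3LYP-D3(BJ)/def2-SVP in the gas phase of the isopropyl member lies 6.2 kcal/mol below that of the methoxy member.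

For the transition states, bond orders are Wiberg bond orders in the IAO basis, at B3LYP-D3(BJ)/def2-SVP. The varied group sits on C9. The bond to look at now is Si8-C9, the one that silicon forms there. The share of its change in bond order that Si8-C9 has made at the transition state of the methoxy member, 59%, is larger than that at the transition state of the isopropyl member, 53%. For the bond at the departing end, the share of its change in bond order that Si8-C3 has made at the transition state of the isopropyl member, 51%, is smaller than that at the transition state of the methoxy member, 61%. The mean share of their change in bond order that the two forming and breaking bonds have made at the transition state of the isopropyl member, 52%, is smaller than that at the transition state of the methoxy member, 60%. On how evenly the two bonds change, the synchronicity at the transition state of the methoxy member, 0.99, and that at the transition state of the isopropyl member, 0.98, are about the same. Placed on the path, the transition state of the methoxy member is late, and the transition state of the isopropyl member is central. At the end of the step, the reaction energy in electronic energy between the separate, relaxed molecules of the two sides at ωB97M-V/def2-TZVP//B3LYP-D3(BJ)/def2-SVP in the gas phase for the methoxy member, 14.1 kcal/mol, is higher than that for the isopropyl member, 3.3 kcal/mol. Finally, the barrier in electronic energy above the reactant at its lowest located minimum at B3LYP-D3(BJ)/def2-SVP in the gas phase for the isopropyl member, 14.7 kcal/mol, is lower than that for the methoxy member, 20.9 kcal/mol.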